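In `C=[C:3]=[O:8].O=[C:6]=[CH:5]C(F)(F)F>>C=[C:3]1[O:8][C:6](=O)[C@@H:5]1C(F)(F)F` the bonds to be made are C5-C3 and C6-O8. Neither old bond breaks: C5-C6 drops to a single bond, and C3-O8 drops to a single bond. C5 carries the trifluoromethyl group and its hydrogen, C3 keeps its methylene end, and C6 keeps its outer oxygen. The product holds a four-membered ring. The step drawn here, read from left to right, is a [2+2] cycloaddition of two ketenes to a 4-alkylidene beta-lactone (the diketene type).

What does it cost to reach the saddle point between these two ends, and what exactly does that number count? From which zero does it start, and how much does it depend on the level of theory? These questions can be taken one at a time. Energies are given in electronic energy at ωB97M-V/def2-TZVP//B3LYP-D3(BJ)/def2-SVP in the gas phase, unless something else is named, and a barrier is counted from the separated molecules. For this step the calculation gives a barrier of 27.5 kcal/mol in electronic energy above the separated molecules at ωB97M-V/def2-TZVP//B3LYP-D3(BJ)/def2-SVP in the gas phase.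

Two partners offer two starting points for the count. What does the second one give for the same saddle point? In the calculation it is a barrier of 30.2 kcal/mol in electronic energy above the complex of the two partners at ωB97M-V/def2-TZVP//B3LYP-D3(BJ)/def2-SVP in the gas phase.

How far apart do the two zeros lie at the level of the geometries? Counted from the complex of the two partners the barrier in electronic energy at B3LYP-D3(BJ)/def2-SVP in the gas phase is 4.3 kcal/mol higher than counted from the separated molecules. One caution: in a basis of this size each partner borrows the other's basis functions once the two are close, which lowers the complex and the transition state by a few kcal/mol against the separated molecules (basis-set superposition).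

Now keep every structure as it is and change only the way its energy is evaluated. What does each level give for the same saddle point? With the saddle point and the minima on both sides kept as optimised at B3LYP-D3(BJ)/def2-SVP, the barrier in electronic energy above the separated molecules in the gas phase comes to 25.7 kcal/mol at B3LYP-D3(BJ)/def2-SVP, 23.4 kcal/mol at B3LYP-D3(BJ)/6-31G(d), 29.2 kcal/mol at M06-2X/def2-TZVP, 29.2 kcal/mol at ωB97X-D/def2-TZVP and 27.5 kcal/mol at ωB97M-V/def2-TZVP.

Three of these changes can also be read as shifts against the level of the geometries, one at a time. For the first, in electronic energy in the gas phase, the change from B3LYP-D3(BJ)/def2-SVP to B3LYP-D3(BJ)/6-31G(d)//B3LYP-D3(BJ)/def2-SVP lowers the barrier, counted from the separated molecules, by 2.3 kcal/mol. For the second, in electronic energy in the gas phase, the change from B3LYP-D3(BJ)/def2-SVP to M06-2X/def2-TZVP//B3LYP-D3(BJ)/def2-SVP raises the barrier, counted from the separated molecules, by 3.5 kcal/mol. For the third, in electronic energy in the gas phase, the change from B3LYP-D3(BJ)/def2-SVP to ωB97X-D/def2-TZVP//B3LYP-D3(BJ)/def2-SVP raises the barrier, counted from the separated molecules, by 3.5 kcal/mol.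

One question is left: where does the step lead? Past the saddle point the path ends at the ring, with the methylene end on C3 and the carbonyl group at C6. The calculation closes the step with a reaction energy of -22.6 kcal/mol in electronic energy between the minima at the two ends of the path at ωB97M-V/def2-TZVP//B3LYP-D3(BJ)/def2-SVP in the gas phase. Beside it stands a reaction energy of -22.1 kcal/mol in electronic energy between the minima at the two ends of the path at B3LYP-D3(BJ)/def2-SVP in the gas phase.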